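What stands on the reacting atoms before anything moves? One molecule is `[CH:4]#[N+:1][CH2-:3]`, a chain of three heavy atoms. At one end sits C4, which bears one hydrogen and is triply bonded to the formally positive N1. At the other end sits C3, a methylene end with a formal negative charge. The other molecule is `C/[CH:8]=[CH:5]\C=O`. Its double bond joins C8, which carries a methyl group, to C5, which carries the aldehyde group, and the drawing has it cis.

Which end can meet which? There are two pairings. Path 1 joins C4 to C8 and C3 to C5: `[CH:4]#[N+:1][CH2-:3].C/[CH:8]=[CH:5]\C=O>>C[C@H:8]1[CH:4]=[N:1][CH2:3][C@H:5]1C=O`. Path 2 joins C4 to C5 and C3 to C8: `[CH:4]#[N+:1][CH2-:3].C/[CH:8]=[CH:5]\C=O>>C[C@@H:8]1[CH2:3][N:1]=[CH:4][C@@H:5]1C=O`. Each product is drawn as a five-membered ring with one nitrogen in it. On both paths the double bond of the aldehyde partner drops to a single bond, the N1-C4 triple bond drops to a double bond, and the methyl and aldehyde groups end up on neighbouring ring carbons. The drawings show the two pairings and give no height for either.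

What could be guessed from the structures alone? The forecaster reasoned that the chain would be bent and that its highest filled orbital would lie largely on C4. It reasoned that C4 would be the more nucleophilic end. The forecaster thought that the aldehyde group would drain electron density most strongly from C8. Path 1 would then send the more nucleophilic carbon to the more electrophilic one, while path 2 would send it to the less electrophilic one. The forecaster expected that path 1 would have the lower barrier, and it guessed a definite size for the gap.

Energies are given in electronic energy at ωB97M-V/def2-TZVP//B3LYP-D3(BJ)/def2-SVP in the gas phase and a barrier is counted from the separated molecules, unless something else is named. The blind forecast that path 1 would have the lower barrier holds: the barrier in electronic energy above the separated molecules at ωB97M-V/def2-TZVP//B3LYP-D3(BJ)/def2-SVP in the gas phase on path 1, 2.2 kcal/mol, is lower than that on path 2, 4.2 kcal/mol. As to the size of the gap, the blind forecast of 3.0 kcal/mol for the gap by which path 1 would lie below the other, both barriers taken in electronic energy above the separated molecules at ωB97M-V/def2-TZVP//B3LYP-D3(BJ)/def2-SVP in the gas phase, came out 1.0 kcal/mol too large, which counts as a hit.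

That leaves the saddle points themselves to be examined. Both have the s-trans shape: the oxygen of the carbonyl group on C5 lies on the side of its bond to C5 away from the double bond. What has to be known next is how far each pair of new bonds has come. The bond orders are of Wiberg's kind, in the IAO basis, at B3LYP-D3(BJ)/def2-SVP.

Start with the pairing of path 1. C4-C8 has covered 28% of the way to its product bond order at the transition state of path 1, and C3-C5 has covered 16% of the way to its product bond order. On average the two forming bonds stand at 22% of their change in bond order. How evenly do the two bonds form here? The calculation has a synchronicity of 0.72 at the transition state of path 1.

Now the same questions for the other pairing. C4-C5 has covered 18% of the way to its product bond order at the transition state of path 2, and C3-C8 has covered 28% of the way to its product bond order. On average the two forming bonds stand at 23% of their change in bond order. For the evenness, the optimised structure has a synchronicity of 0.79 at the transition state of path 2.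

With both saddle points described, what stands between the paths in energy? Set against each other, path 1 is favoured over path 2, of the paths computed. In figures, the barrier in electronic energy above the separated molecules at ωB97M-V/def2-TZVP//B3LYP-D3(BJ)/def2-SVP in the gas phase of path 1 lies 2.0 kcal/mol below that of path 2.

Can the bond orders tell the two transition states apart? Taking the mean progress, the mean share of their change in bond order that the two forming bonds have made at the transition state of path 2, 23%, and that at the transition state of path 1, 22%, are about the same, and the transition state is early in both paths. Taking the evenness, the synchronicity at the transition state of path 1, 0.72, is smaller than that at the transition state of path 2, 0.79.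

What of the products at the end of each path? Here the reaction energy in electronic energy between the separate, relaxed molecules of the two sides at ωB97M-V/def2-TZVP//B3LYP-D3(BJ)/def2-SVP in the gas phase on path 2, -72.9 kcal/mol, and that on path 1, -73.6 kcal/mol, are about the same.

One check remains: what do the barriers look like with the functional used for the geometries? The barrier in electronic energy above the separated molecules at B3LYP-D3(BJ)/def2-SVP in the gas phase on path 2, 2.8 kcal/mol, is higher than that on path 1, 0.7 kcal/mol.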